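`[CH:6]#[N+:8][NH-:2].CC[C:1](C)=[CH2:5]>>CC[C@:1]1(C)[CH:6]=[N:8][NH:2][CH2:5]1`

`[CH:6]#[N+:8][NH-:2].C[C:1](CO)=[CH2:5]>>C[C@:1]1(CO)[CH:6]=[N:8][NH:2][CH2:5]1`

Taken from left to right as drawn, each of the two reactions is a 1,3-dipolar cycloaddition of a nitrile imine to an alkene.

One group separates the two reactions: the ethyl member has an ethyl group on C1, and the hydroxymethyl member has a hydroxymethyl group on that same atom. On the left-hand side of each stand two separate molecules: the nitrile imine, a chain of C6, N8 and N2 with a positive formal charge on N8 and a negative one on N2, and an alkene with the double bond C1-C5. On the right-hand side of each stands one neutral molecule, a five-membered ring of C1, C6, N8, N2 and C5. Two bonds form in both members, C6-C1 and N2-C5. C1-C5 drops to a single bond, and C6-N8, triple on the left-hand side, is double on the right-hand side. The varied group sits directly on C1, an atom whose bonds change: on the alkene carbon on the left-hand side, and on the ring carbon bonded to C6 and C5 on the right-hand side.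

Structures are not part of the comparison: reactants and products are those optimised at B3LYP-D3(BJ)/def2-SVP for both levels; the reaction energies compared are electronic ones, for the gas phase; for both members the reaction energy is taken between the separate, relaxed molecules of the two sides, right-hand side less left-hand side; lower means further towards the negative; at 1.0 kcal/mol or less apart, two reaction energies are too close to call.

At B3LYP-D3(BJ)/def2-SVP the ethyl member shows a reaction energy of -60.4 kcal/mol, the hydroxymethyl member one of -62.3 kcal/mol: the hydroxymethyl member is lower in reaction energy by 1.9 kcal/mol.

The reaction energies at B3LYP-D3(BJ)/def2-TZVP are -54.2 kcal/mol (the ethyl member) and -55.8 kcal/mol (the hydroxymethyl member): the hydroxymethyl member is lower in reaction energy by 1.6 kcal/mol.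

Subtracting the ethyl member's reaction energy from the hydroxymethyl member's gives the energy of a formal exchange: the hydroxymethyl member's reaction forwards, the ethyl member's backwards.

Putting B3LYP-D3(BJ)/def2-TZVP in place of B3LYP-D3(BJ)/def2-SVP shifts the ethyl member's reaction energy by +6.2 kcal/mol and the hydroxymethyl member's by +6.5 kcal/mol: the difference goes from -1.9 kcal/mol to -1.6 kcal/mol, a change of 0.3 kcal/mol.

Within the class (178 counted pairs from 213 reactions), 0.4 kcal/mol is the median size of a difference's change, 7.2 kcal/mol that of a reaction energy's shift; in eight pairs out of ten the change is 0.9 kcal/mol or less; ranking is possible at B3LYP-D3(BJ)/def2-SVP for 123 pairs: at B3LYP-D3(BJ)/def2-TZVP the ranking comes out the same in 111, opposite in 1, too close to call in 11; this pair was itself counted for the class.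

If a further pair from the class is to be judged, the difference at B3LYP-D3(BJ)/def2-SVP serves as the estimate at B3LYP-D3(BJ)/def2-TZVP, to within 0.9 kcal/mol eight times out of ten; of the 123 ranked pairs the ranking survives in 111; single reaction energies are shifted at least twice as much, 7.2 kcal/mol against 0.4 kcal/mol in the median; agreement between the two settings is counted; the accuracy of either level is a separate matter.

In this pair the difference changes by 0.3 kcal/mol, within the rule's 0.9 kcal/mol; the ranking is the same both times: the hydroxymethyl member lies lower at B3LYP-D3(BJ)/def2-SVP and at B3LYP-D3(BJ)/def2-TZVP.

How often such an estimate holds was counted on some computed cases of the class; for further cases it may hold less often.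

The reaction energies are better taken from ωB97M-V/def2-TZVP, which on the same geometries gives -65.6 kcal/mol for the ethyl member and -67.0 kcal/mol for the hydroxymethyl member.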